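Question: in the step `C=[C:7](C)[CH:2](ON)[CH2:4][NH2:1]>>C=[C:7](C)[NH2:1].NO[CH:2]=[CH2:4]`, how high is the barrier, and what does the transition state look like?

On seeing the structures the forecaster pictured a concerted four-center fragmentation. Nitrogen N1 would slide from C4 to C7 while C7 would part from C2.

The drawn structures give the frame for this. C7 carries a methylene group through a double bond, a methyl group and C2. C2 bears an oxygen that leads on to a terminal nitrogen, and C2 is joined to C4. C4 is a methylene carbon bearing the amino nitrogen N1. In the step, C7-N1 forms, C7-C2 breaks, N1-C4 breaks, and C2-C4 rises to a double bond. The reacting atoms C7, C2, C4 and N1 form a ring of four atoms at the transition state.

The forecaster reasoned that a four-center exchange of two sigma bonds would lack the orbital phasing that makes six-center shifts easy. The forecaster expected some relief from the nitrogen lone pair reaching toward C7. It also expected relief from the oxygen on C2, which should ease partial positive character there as C7 departed. The forecaster concluded with one figure for the barrier.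

The forecaster judged the reaction to be close to thermoneutral. It reasoned that one carbon-carbon sigma bond and one carbon-nitrogen sigma bond would be traded for a carbon-nitrogen sigma bond and a carbon-carbon pi bond conjugated with the oxygen. With so little driving force the transition state should sit roughly midway. The forecaster expected both bonds to nitrogen to be partly made at that point. It reasoned that N1-C4 would have progressed somewhat further than C7-N1 as the nitrogen slid across. The forecaster guessed a distance for each of these two bonds. The forecaster concluded that the position would be central.

Now to the calculation, starting with the height of the climb. One convention comes first: barriers are counted from the minimum at the reactant end of the path; unless something else is named they are given in electronic energy, in the gas phase, at ωB97M-V/def2-TZVP//B3LYP-D3(BJ)/def2-SVP. The step costs a barrier of 85.2 kcal/mol in electronic energy above the minimum at the reactant end of the path at ωB97M-V/def2-TZVP//B3LYP-D3(BJ)/def2-SVP in the gas phase. The blind forecast of 55.0 kcal/mol for the barrier in electronic energy above the minimum at the reactant end of the path at ωB97M-V/def2-TZVP//B3LYP-D3(BJ)/def2-SVP in the gas phase was 30.2 kcal/mol too low.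

Next come the distances. The saddle point has C7-N1 measuring 1.51 Å at the transition state. The forecast of 2.10 Å for C7-N1 was 0.59 Å too long. The path ends with C7-N1 measuring 1.39 Å at the product end of the path.

For the bond that nitrogen leaves, the path starts with N1-C4 measuring 1.46 Å at the reactant end of the path and then shows N1-C4 measuring 1.94 Å at the transition state. The forecast of 1.90 Å for N1-C4 was 0.04 Å too short, which counts as a hit. For the third bond with a label on the ring, the path shows C7-C2 measuring 1.52 Å at the reactant end of the path and then C7-C2 measuring 1.73 Å at the transition state.

How far has each bond come? The charges are IAO charges and the bond orders are of Wiberg's kind, in the IAO basis, at B3LYP-D3(BJ)/def2-SVP. The saddle point carries a bond order of 0.89 for C7-N1 at the transition state, a bond order of 0.69 for C7-C2 and a bond order of 0.50 for N1-C4. The link between the two carbons that stay joined shows a bond order of 1.14 for C2-C4.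

Nitrogen and its new partner carry charges as well. The calculation sets N1 with a charge of -0.55 e at the reactant end of the path beside N1 with a charge of -0.37 e at the transition state. In the same way it sets C7 with a charge of 0.03 e at the reactant end of the path beside C7 with a charge of 0.14 e at the transition state.

On progress, C7-N1 has covered 76% of the way to its product bond order. The two bonds that break show this: N1-C4 has covered 51% of the way to its product bond order, and C7-C2 has covered 30% of the way to its product bond order. At the transition state, C7-N1 is further along than N1-C4. The blind forecast that N1-C4 would have progressed further does not hold. The path has a single stage, with a synchronicity of 0.77 at the transition state. The three forming and breaking bonds have made 52% of their change in bond order on average at the transition state. As to the look of the transition state, the blind forecast that the transition state would be central holds: the transition state is central.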